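`c1ccc([C:8]2=[CH:10][C:3](=[O:9])[C:5](=[O:6])[O:4]2)c(C2OCCO2)c1`

On the five-membered ring of the reactant, C8 bears an aryl group whose ortho position carries a dioxolane ring, with the acetal carbon of that ring three bonds from C8; C10 bears one hydrogen, C3 and C5 bear the carbonyl oxygens O9 and O6, and the ring oxygen O4 links C5 to C8. The step as drawn is `c1ccc([C:8]2=[CH:10][C:3](=[O:9])[C:5](=[O:6])[O:4]2)c(C2OCCO2)c1>>c1ccc([C:8]([CH:10]=[C:3]=[O:9])=[O:4])c(C2OCCO2)c1.[C-:5]#[O+:6]`. As drawn, from left to right, this step is a loss of carbon monoxide from a furan-2,3-dione to an alpha-oxoketene. Two ring bonds break, O4-C5 and C5-C3, and both belong to C5. This frees C5 with its oxygen O6 as carbon monoxide, drawn with a triple bond between the two atoms, a formal negative charge on C5 and a formal positive charge on O6. The organic product is an open chain that runs from the aryl group through C8 and C10 to C3. O4-C8 rises to a double bond, which makes C8 a ketone carbon. C10-C8 drops to a single bond, and C3-C10 rises to a double bond. C3 then has two double bonds, one to C10 and one to O9, the cumulated arrangement of a ketene, and C10 with its hydrogen stands between the ketone carbon and the ketene carbon. One level serves throughout, B3LYP-D3(BJ)/def2-SVP, and the energies are electronic; as its zero a barrier has the reactant at its lowest located minimum; nothing was optimised in a solvent model: the gas-phase geometries are kept, and the energy in such a model is computed on them as they are. The barrier of this step is 29.9 kcal/mol in the gas phase, 32.9 kcal/mol in a conductor-like polarizable continuum model of acetonitrile: a change of +3.0 kcal/mol. Looking at all 368 counted steps of this class, the shifts centre on a median of +3.1 kcal/mol, with eight of ten inside +1.8 kcal/mol to +3.7 kcal/mol; this step, itself counted, lies within that span. For a further step that belongs to this class, to get the barrier in the conductor-like model of acetonitrile, add 3.1 kcal/mol to the one in the gas phase; the margin on that is 1.3 kcal/mol, the span's greatest distance from the median; no error of a continuum model is in that margin, only the spread of the shift. Taking this step as the case, 29.9 kcal/mol plus 3.1 kcal/mol is 33.0 kcal/mol, and the calculation in the conductor-like model of acetonitrile has 32.9 kcal/mol; the two lie 0.1 kcal/mol apart, inside the margin; without the 3.1 kcal/mol of the rule the gap is 3.0 kcal/mol.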